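Which bonds have to be made and which change their order in `C[C:7]#[N+:2][O-:4].C[C:9](F)=[CH2:5]>>C[C:7]1=[N:2][O:4][C@@:9](C)(F)[CH2:5]1`, and what barrier does this step have?

The step drawn here, read from left to right, is a 1,3-dipolar cycloaddition of a nitrile oxide to an alkene.

Two bonds have to be made: C7-C5 and O4-C9. C7-N2 drops to a double bond, and C5-C9 drops to a single bond. N2 and O4 are joined by a single bond on both sides of the arrow as drawn. As drawn, nothing is cut: both new bonds join the two molecules into one.

The nitrile oxide `C[C:7]#[N+:2][O-:4]` is a chain of three reacting atoms, C7, N2 and O4. C7 carries a methyl group and a triple bond to N2. N2 bears a formal positive charge, and O4, the end of the chain, bears a formal negative charge. The alkene `C[C:9](F)=[CH2:5]` has two different ends. C5 is a methylene end with two hydrogens, and C9 carries a methyl group and a fluorine atom. The carbon end of the chain, C7, pairs with the methylene end C5, and the oxygen end, O4, pairs with C9, the carbon that carries the fluorine. At the saddle point the reacting atoms C7, N2, O4, C9 and C5 form a ring of five atoms.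

The product `C[C:7]1=[N:2][O:4][C@@:9](C)(F)[CH2:5]1` holds a new five-membered ring, closed by C7-C5 and O4-C9. The formal charges on N2 and O4 are gone. C7 now bears the methyl group, C5 and a double bond to N2. C5 is a ring methylene, and C9 is a stereocentre, drawn with one configuration, that bears O4, C5, the methyl group and the fluorine atom.

The geometries come from B3LYP-D3(BJ)/def2-SVP; the barriers, electronic energies in the gas phase, count from the separated molecules. This step's barrier is 10.8 kcal/mol at B3LYP-D3(BJ)/def2-SVP and 13.4 kcal/mol at B3LYP-D3(BJ)/def2-TZVP: it moves by +2.6 kcal/mol. Eight of ten of the 1,455 steps of its class computed alike show a move between +2.1 kcal/mol and +4.0 kcal/mol, with a median of +2.9 kcal/mol: this step lies inside that span. For a next step of this class computed alike: add the class's median to the barrier at B3LYP-D3(BJ)/def2-SVP and allow for 1.1 kcal/mol: in eight of ten or more of these steps the sum lay that near the barrier at B3LYP-D3(BJ)/def2-TZVP. For this step too the sum came within the allowance: 13.7 kcal/mol, 0.3 kcal/mol from its barrier at B3LYP-D3(BJ)/def2-TZVP; without the median added the miss is 2.6 kcal/mol; this step is itself among the 1,455 steps counted.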